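`C[C:8](=[O:4])[SiH2:2]C1CCC1`

Reading the drawing first. Si2 carries two hydrogens and a cyclobutyl group; its neighbour C8 carries a methyl group and a double bond to O4: `C[C:8](=[O:4])[SiH2:2]C1CCC1>>C[C:8][O:4][SiH2:2]C1CCC1`. The cyclobutyl group is a saturated ring of four carbons. The ring carbon bonded to silicon bears one hydrogen, and the other three ring carbons are methylene groups. The reactant is a carbonyl compound with silicon bonded directly to the carbonyl carbon. O4 bears nothing but C8, and Si2 and O4 share C8 as a common neighbour. In this step silicon moves across from carbon to oxygen: Si2-C8 breaks and Si2-O4 forms. C8-O4 drops to a single bond in the same step. The product is a carbene: C8 now bears only the methyl group and O4, and Si2 now bears O4 in the place of C8.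

48 reactions that we have computed ourselves make up a card (the numbers of one class's reactions, counted together) of this reaction's class: each is, as drawn, a 1,2-shift of silicon from carbon to oxygen in an acylsilane; they all start from an acylsilane with three hydrogens or three methyl groups on silicon, or an acetylsilane with two hydrogens and a carbon group on silicon. Measured from the minimum at the reactant end of the path, every barrier here is an electronic energy at ωB97M-V/def2-TZVP//B3LYP-D3(BJ)/def2-SVP in the gas phase. With 29.3 kcal/mol as their median, eight of ten of the card's barriers fall between 27.7 kcal/mol and 30.5 kcal/mol. Estimating each member by the median of all the others gives a mean absolute error of 0.9 kcal/mol, and 85% of the members come out within two kcal/mol. Without this reaction in the count the card's median, its estimate, is 29.3 kcal/mol. This reaction's own calculation finds a barrier of 29.3 kcal/mol. This barrier lies inside the span in which eight of ten of the card's barriers lie. The estimate meets the calculated barrier to the tenth; the card's mean error is 0.9 kcal/mol. At the saddle point, the card has Si2-O4 between 1.81 Å and 1.89 Å in eight of ten reactions and estimates 1.84 Å; calculated: 1.84 Å; the card has Si2-C8 between 2.04 Å and 2.09 Å in eight of ten reactions and estimates 2.06 Å; calculated: 2.07 Å.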